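`COC(=O)[C:1]1=[CH:5][CH:6]=[CH:4][CH2:9][S:2]1>>COC(=O)[C:1](/[CH:5]=[CH:6]\[CH:4]=[CH2:9])=[S:2]`

`Fc1cccc([C:1]2=[CH:5][CH:6]=[CH:4][CH2:9][S:2]2)c1>>Fc1cccc([C:1](/[CH:5]=[CH:6]\[CH:4]=[CH2:9])=[S:2])c1`

Taken from left to right as drawn, the one reaction is a six-electron ring opening of a 2H-thiopyran, in which the bond from sulfur to the saturated ring carbon breaks, to an open-chain thiocarbonyl compound with a cis middle double bond and so is the other.

The single change between the two structures is the group on C1: a methoxycarbonyl group in the methoxycarbonyl member, a 3-fluorophenyl group in the 3-fluorophenyl member. On the left-hand side of each reaction stands a six-membered ring of one sulfur atom and five carbon atoms, with one saturated methylene carbon bonded to the sulfur atom. On the right-hand side stands an open chain with a thiocarbonyl group at one end and a terminal methylene group at the other. The changes in the bonds are the same for both members. The S2-C9 bond breaks, and the ring is gone. S2-C1, C4-C9 and C5-C6 each rise to a double bond. C1-C5 and C4-C6 each drop to a single bond. The varied group stands directly on C1 on both sides, and C1 is an atom whose bonds change: a ring atom bonded to S2 and C5 on the left-hand side, the thiocarbonyl carbon on the right-hand side. In the methoxycarbonyl member, C1 carries the carbonyl carbon of the group. In the 3-fluorophenyl member, C1 carries a carbon of the benzene ring, with the fluorine at the meta position of that ring.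

What is compared throughout is the reaction energy at B3LYP-D3(BJ)/def2-SVP in the gas phase; right-hand side less left-hand side, taken between the reactant and the product, each at its lowest located minimum: that is either member's reaction energy; reactants and products keep the structures optimised at B3LYP-D3(BJ)/def2-SVP, where their harmonic frequencies are computed as well; two reaction energies within 1.0 kcal/mol of each other are too close to call; otherwise the more negative one is named as the lower; in the free energies the temperature is 298.15 K and each molecule is an ideal gas at 1 atm.

The reaction energies in electronic energy are 19.2 kcal/mol (the methoxycarbonyl member) and 15.8 kcal/mol (the 3-fluorophenyl member); the two differ by 3.4 kcal/mol, with the 3-fluorophenyl member the lower.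

The methoxycarbonyl member's reaction energy in free energy amounts to 16.5 kcal/mol, the 3-fluorophenyl member's to 13.3 kcal/mol, so that the 3-fluorophenyl member lies 3.2 kcal/mol lower.

The difference, the 3-fluorophenyl member's reaction energy less the methoxycarbonyl member's, is what a formal exchange would cost or give: the 3-fluorophenyl member's reaction forwards together with the methoxycarbonyl member's backwards.

The step from electronic energy to free energy changes the reaction energy of the methoxycarbonyl member by -2.7 kcal/mol and that of the 3-fluorophenyl member by -2.5 kcal/mol: the difference goes from -3.4 kcal/mol to -3.2 kcal/mol, a change of 0.2 kcal/mol.

In this class, where 222 pairs of 205 reactions are counted, a reaction energy shifts by 2.8 kcal/mol in the median, a difference by 0.3 kcal/mol (sizes only); eight in ten differences change by 0.6 kcal/mol at most; a lower member can be named in electronic energy in 181 pairs: in free energy the same member is lower in 171, the other in none, and the call is too close in 10; this pair is part of that count.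

In the case of one more pair from this class, the difference in electronic energy is kept as the estimate in free energy, with 0.6 kcal/mol either way covering eight cases out of ten; of the 181 ranked pairs the ranking survives in 171; single reaction energies are shifted at least twice as much, 2.8 kcal/mol against 0.3 kcal/mol in the median; the counts compare one setting with the other and give no verdict on the harmonic treatment.

Carried over unchanged, this pair's difference would be off by 0.2 kcal/mol, within the 0.6 kcal/mol allowed; in electronic energy as in free energy, the lower reaction energy belongs to the 3-fluorophenyl member.

How often such an estimate holds was counted on some computed cases of the class; for further cases it may hold less often.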